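`CC[N:7]=[N+:8]=[N-:3].Clc1cccc([C:5]#[CH:1])c1>>CC[n:7]1[n:8][n:3][cH:1][c:5]1-c1cccc(Cl)c1`

`C=C[N:7]=[N+:8]=[N-:3].Clc1cccc([C:5]#[CH:1])c1>>C=C[n:7]1[n:8][n:3][cH:1][c:5]1-c1cccc(Cl)c1`

Each of the two reactions drawn here, read from left to right, is a 1,3-dipolar cycloaddition of an azide to an alkyne.

The single change between the two structures stands on N7: the ethyl member carries an ethyl group there, the vinyl member a vinyl group. In each member N7 is the substituted end of the azide chain N7, N8, N3, with N3 as the terminal nitrogen. The partner is the same molecule in both members, a terminal alkyne whose C5 bears a meta-chlorophenyl group and whose C1 bears one hydrogen. Two bonds form in each reaction: N7-C5 and N3-C1. No bond is drawn as breaking outright. C5-C1, drawn as a triple bond in the alkyne, and N8-N3, drawn as a double bond in the azide, both remain as bonds of the new ring. That ring has five atoms, N7, N8, N3, C1 and C5, and it is a triazole. The changed group sits directly on N7, an atom that takes up one of the new bonds; the chlorine stands on the aryl ring of the partner. The products are triazoles with the ethyl group or the vinyl group on N7, the meta-chlorophenyl group on C5 and hydrogen on C1.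

The geometries come from B3LYP-D3(BJ)/def2-SVP for both levels; both members' barriers are counted from the separated molecules; gaps of 1.0 kcal/mol or less are left uncalled; the kind of energy and the medium stay the same throughout: electronic energy, in the gas phase. At M06-2X/def2-TZVP the calculation gives 20.7 kcal/mol for the ethyl member and 22.4 kcal/mol for the vinyl member; the gap is 1.7 kcal/mol, and the lower barrier is the ethyl member's. At ωB97M-V/def2-TZVP, the ethyl member has a barrier of 18.0 kcal/mol and the vinyl member one of 19.8 kcal/mol: the two lie 1.8 kcal/mol apart, and the ethyl member has the lower barrier. The ethyl member's barrier moves by -2.7 kcal/mol from M06-2X/def2-TZVP to ωB97M-V/def2-TZVP, the vinyl member's by -2.6 kcal/mol; with its sign, as the vinyl member's barrier less the ethyl member's, the gap reads +1.7 kcal/mol and then +1.8 kcal/mol: a move of 0.1 kcal/mol. For the 697 pairs counted in this class, which 504 reactions make up, the sizes of the moves have these medians: 2.6 kcal/mol for a barrier, 0.1 kcal/mol for a gap; for eight of ten gaps the move is 0.3 kcal/mol or less; taken over the 364 pairs whose gap is called at M06-2X/def2-TZVP: the same order at ωB97M-V/def2-TZVP in 344, the other order in none, too close to call in 20; this pair is among those counted. As for a further pair of this class, the estimate of the gap at ωB97M-V/def2-TZVP is the gap at M06-2X/def2-TZVP, to within 0.3 kcal/mol in eight cases of ten; a single barrier is another matter: its median move, 2.6 kcal/mol, is at least twice the gap's, 0.1 kcal/mol; what is counted is what the change of level does to a pair's gap, not the error of either level. For this pair the gap's move is 0.1 kcal/mol: within the 0.3 kcal/mol that covers eight cases of ten; the order of the two holds, with the ethyl member the lower at M06-2X/def2-TZVP as at ωB97M-V/def2-TZVP.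

How often such an estimate holds was counted on some computed cases of the class; for further cases it may hold less often.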